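Which groups sit on the reacting atoms of `COC(=O)[N-:7][N+:3](C)=[CH2:4].c1cc(C[C:8]#[CH:1])co1>>COC(=O)[N:7]1[N:3](C)[CH2:4][CH:1]=[C:8]1Cc1ccoc1`? On the left, N7 carries the formal negative charge and the ester group. N3 carries the formal positive charge and a methyl group, and C4 is a bare methylene end. In the alkyne, C1 is the terminal carbon with its hydrogen, and C8 carries a methylene linker to the furan ring.

As drawn, from left to right, this step is a 1,3-dipolar cycloaddition of an azomethine imine to an alkyne.

Which bonds change? C4-C1 and N7-C8 form. C4-N3 drops to a single bond, and C1-C8 is drawn triple on the left and double on the right. The product holds a new five-membered ring.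

What might one expect from these structures? The forecaster reasoned that the ester group would delocalize the negative charge and make the dipole less reactive. The forecaster expected the furan-bearing side chain to give the alkyne no electronic activation. An ordinary unactivated alkyne and a calmed dipole should meet over a somewhat raised barrier. The forecaster also reasoned that two new sigma bonds and a ring double bond would replace an alkyne pi bond and the pi system of the dipole. That exchange should run strongly downhill. The forecaster thought the loss of the ester-stabilized dipole would trim the energy released.

How high is the saddle point? What follows is electronic energy at ωB97M-V/def2-TZVP on geometries from B3LYP-D3(BJ)/def2-SVP in the gas phase, with each barrier counted from the separated molecules, wherever nothing else is named. The calculation finds a 5.3 kcal/mol barrier in electronic energy above the separated molecules at ωB97M-V/def2-TZVP//B3LYP-D3(BJ)/def2-SVP in the gas phase. On this height, the blind forecast of 17.0 kcal/mol for the barrier in electronic energy above the separated molecules at ωB97M-V/def2-TZVP//B3LYP-D3(BJ)/def2-SVP in the gas phase came out 11.7 kcal/mol too high.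

What does the kind of energy do to that figure? Adding the zero-point term brings a 6.4 kcal/mol barrier in electronic energy with zero-point energy above the separated molecules at ωB97M-V/def2-TZVP//B3LYP-D3(BJ)/def2-SVP in the gas phase. Enthalpy comes to a 5.9 kcal/mol barrier in enthalpy above the separated molecules at ωB97M-V/def2-TZVP//B3LYP-D3(BJ)/def2-SVP in the gas phase. Free energy then gives a 20.3 kcal/mol barrier in free energy (harmonic, 1 atm) above the separated molecules at ωB97M-V/def2-TZVP//B3LYP-D3(BJ)/def2-SVP in the gas phase. Its other standard state brings an 18.4 kcal/mol barrier in free energy (harmonic, 1 M) above the separated molecules at ωB97M-V/def2-TZVP//B3LYP-D3(BJ)/def2-SVP in the gas phase.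

The treatment of low modes after Grimme gives each vibration an entropy between that of a harmonic oscillator and that of a free rotor, nearer the rotor the softer the vibration, while zero-point energy and enthalpy stay harmonic. This treatment yields a 20.7 kcal/mol barrier in free energy (low modes after Grimme, 1 atm) above the separated molecules at ωB97M-V/def2-TZVP//B3LYP-D3(BJ)/def2-SVP in the gas phase. In the other standard state it yields an 18.8 kcal/mol barrier in free energy (low modes after Grimme, 1 M) above the separated molecules at ωB97M-V/def2-TZVP//B3LYP-D3(BJ)/def2-SVP in the gas phase.

From where is the climb counted? The complex of the two partners offers a second starting point. From there the calculation has an 11.2 kcal/mol barrier in electronic energy above the complex of the two partners at ωB97M-V/def2-TZVP//B3LYP-D3(BJ)/def2-SVP in the gas phase. The same saddle point shows a 13.5 kcal/mol barrier in free energy (harmonic, 1 atm) above the complex of the two partners at ωB97M-V/def2-TZVP//B3LYP-D3(BJ)/def2-SVP in the gas phase. Counted from the complex of the two partners the barrier in electronic energy at B3LYP-D3(BJ)/def2-SVP in the gas phase is 8.9 kcal/mol higher than counted from the separated molecules. One caution: in a basis of this size each partner borrows the other's basis functions once the two are close, which lowers the complex and the transition state by a few kcal/mol against the separated molecules (basis-set superposition).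

Where does the step lead? The path ends with a -63.1 kcal/mol reaction energy in electronic energy between the minima at the two ends of the path at B3LYP-D3(BJ)/def2-SVP in the gas phase. The step also has a -64.0 kcal/mol reaction energy in electronic energy between the minima at the two ends of the path at ωB97M-V/def2-TZVP//B3LYP-D3(BJ)/def2-SVP in the gas phase. Its two sides show a -70.0 kcal/mol reaction energy in electronic energy between the separate, relaxed molecules of the two sides at ωB97M-V/def2-TZVP//B3LYP-D3(BJ)/def2-SVP in the gas phase. The blind forecast of -52.0 kcal/mol for the reaction energy in electronic energy between the separate, relaxed molecules of the two sides at ωB97M-V/def2-TZVP//B3LYP-D3(BJ)/def2-SVP in the gas phase came out 18.0 kcal/mol too high.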